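The forecaster pictured an intramolecular shift of a methyl group on seeing `C[C:5](C)=[C:1](O)[NH:2][CH:7](C)[CH3:6]` set beside `C[CH-:7]/[NH+:2]=[C:1](/O)[C:5](C)(C)[CH3:6]`. As drawn, the methyl carbon C6 sits on C7, the carbon bound to N2. C5 is the alkene carbon that bears two methyl groups and is joined to C1, and C1 carries the hydroxyl group and N2. C7-C6 breaks and C6-C5 forms, and the atoms C5, C1, N2, C7 and C6 make up the ring of five atoms at the transition state. In the product C5 bears three methyl groups, N2 is drawn with a positive formal charge and C7 with a negative one.

The forecaster reasoned that a migrating methyl carbon has no orbital suited to bridging two centres. It thought that such a shift should therefore be intrinsically costly. The forecaster argued that the lone pair on N2 would push through C1 toward C5 and make that carbon able to accept the incoming methyl group. The forecaster judged C7 a poor site for a negative charge, and it reasoned that the product should lie high above the reactant. The barrier was expected to combine the cost of making that carbanion with the cost of holding a methyl group across the small ring. The forecaster inferred that a step of this kind should have a transition state resembling the product. It expected both partial bonds of the bridging carbon to be long, and it guessed that the forming one would be the shorter of the two.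

The geometry comes next. The optimised saddle point has a single imaginary frequency of 553i cm-1, and it shows C6-C5 measuring 2.19 Å at the transition state. The forecast of 2.15 Å for C6-C5 is 0.04 Å shorter than the calculated value and counts as a hit. At the end of the path the new bond is a normal single bond, with C6-C5 measuring 1.54 Å at the product end of the path. The bond that is given up starts with C7-C6 measuring 1.53 Å at the reactant end of the path, and the saddle point has C7-C6 measuring 2.40 Å at the transition state. On this second distance, the forecast of 2.25 Å for C7-C6 is 0.15 Å shorter than the calculated value and counts as a hit.

How high does this structure lie? For the energies, barriers are counted from the minimum at the reactant end of the path; unless something else is named they are given in electronic energy, in the gas phase, at ωB97M-V/def2-TZVP//B3LYP-D3(BJ)/def2-SVP. The calculation finds a reaction energy in electronic energy between the minima at the two ends of the path at ωB97M-V/def2-TZVP//B3LYP-D3(BJ)/def2-SVP in the gas phase that comes to 42.5 kcal/mol. The climb to the saddle point is a barrier in electronic energy above the minimum at the reactant end of the path at ωB97M-V/def2-TZVP//B3LYP-D3(BJ)/def2-SVP in the gas phase that comes to 88.8 kcal/mol. The blind forecast of 75.0 kcal/mol for the barrier in electronic energy above the minimum at the reactant end of the path at ωB97M-V/def2-TZVP//B3LYP-D3(BJ)/def2-SVP in the gas phase lies 13.8 kcal/mol under the calculated value.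

The remaining question is how far the bonds have come at the saddle point. For what follows, the charges are IAO charges and the bond orders are of Wiberg's kind, in the IAO basis, at B3LYP-D3(BJ)/def2-SVP. The methyl carbon is bound to both neighbours, with a C6-C5 bond order of 0.47 at the transition state and a C7-C6 bond order of 0.40. The two bonds of the framework show a C7-N2 bond order of 1.25 and a C1-C5 bond order of 1.34. In terms of progress, C6-C5 stands at 47% of its change in bond order, and C7-C6 stands at 61% of its change in bond order. Over the pair, the two forming and breaking bonds have made 54% of their change in bond order on average, and the path runs in one stage. As to the place of the saddle point along the path, the blind forecast that the transition state would be late does not hold: the saddle point is central.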